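Look at `C[C:1](C)=[CH:3]N.N[CH:8]=[O:9]>>C[C:1]1(C)[C@H:8](N)[O:9][C@@H:3]1N`: two methyl groups sit on C1, an amino group and a hydrogen sit on C3, and an amino group and a hydrogen sit on C8, whose double bond runs to O9. A class here gathers steps in which the same bonds change; in this step a carbon-carbon bond forms, a carbon-oxygen bond forms, a carbon-carbon double bond becomes a single bond and a carbon-oxygen double bond becomes a single bond; its fellow members are steps that start from two molecules, from a public data set, recomputed here. The class takes in which changing bonds share an atom and leaves out all else in a structure; in size the members go up to 10 non-hydrogen atoms. What are the two molecules? You start from `C[C:1](C)=[CH:3]N`, an enamine, whose amino group stands on one carbon of the carbon-carbon double bond, while C1 at the other end carries no hydrogen. Its partner is `N[CH:8]=[O:9]`, formamide, with O9 bonded to C8 alone. Which atoms pair up across the two molecules? C1 meets C8, and C3 meets O9. C1-C8 forms, joining the carbon with the two methyl groups to the carbon of formamide. C3-O9 forms, joining the amino-bearing carbon of the enamine to the oxygen. C1-C3 drops to a single bond, and C8-O9 drops to a single bond. What do you hold at the end? One molecule, `C[C:1]1(C)[C@H:8](N)[O:9][C@@H:3]1N`, with a new four-membered ring of three carbons and one oxygen. O9 now bears two carbons, C3 and C8, which puts an amino group on each side of the oxygen. C1 now has four carbon neighbours, and C3 and C8 are drawn as stereocentres, each with a set configuration. Counted from the separated molecules: electronic energies, gas phase, geometries from B3LYP-D3(BJ)/def2-SVP throughout. Between B3LYP/def2-SVP and B3LYP-D3(BJ)/def2-SVP this step's barrier moves by -6.5 kcal/mol: from 47.4 kcal/mol to 40.9 kcal/mol. Eight of ten of the 193 steps of its class computed alike show a move between -7.1 kcal/mol and -4.8 kcal/mol, with a median of -5.7 kcal/mol: this step lies inside that span. What carries over to a next step computed alike is the barrier at B3LYP/def2-SVP plus the class's median, with an allowance of 1.4 kcal/mol, as an estimate of the barrier at B3LYP-D3(BJ)/def2-SVP: the sum lay that near in eight of ten or more of the steps counted. This step's own barriers, 47.4 kcal/mol at B3LYP/def2-SVP and 40.9 kcal/mol at B3LYP-D3(BJ)/def2-SVP, differ by 6.5 kcal/mol; once the median is added the distance is 0.8 kcal/mol (the sum: 41.7 kcal/mol): within the allowance. The 193 steps counted include this step.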